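`Clc1ccc([C:1]#[N+:9][S-:3])cc1.CC[C:2]#[CH:6]>>CC[c:2]1[c:1](-c2ccc(Cl)cc2)[n:9][s:3][cH:6]1`

`Clc1ccc([C:1]#[N+:9][S-:3])cc1.c1coc([C:2]#[CH:6])n1>>Clc1ccc(-[c:1]2[n:9][s:3][cH:6][c:2]2-c2ncco2)cc1`

Taken from left to right as drawn, the one reaction is a 1,3-dipolar cycloaddition of a nitrile sulfide to an alkyne and so is the other.

One swap separates the two: the ethyl group on C2 in the ethyl member is an oxazol-2-yl group in the oxazol-2-yl member. Left-hand side of both: the same nitrile sulfide, with a para-chlorophenyl group on C1, a triple bond C1-N9, and N9 bonded to S3, formal plus on N9 and formal minus on S3. Beside it stands a terminal alkyne, with the triple bond C2-C6 and a hydrogen on C6. In the ethyl member, C2 is bonded to the methylene carbon of the ethyl group. In the oxazol-2-yl member, C2 is bonded to the oxazole carbon that lies between the ring oxygen and the ring nitrogen. Right-hand side of both: one molecule, an isothiazole, a five-membered ring of C1, N9, S3, C6 and C2, with no formal charges. New on the right-hand side are two bonds, C1-C2 and S3-C6; no bond is gone. C1-N9 and C2-C6 are triple on the left-hand side and double in the ring when it is drawn with alternating bonds. The changed group sits directly on C2 on both sides, and C2 is an atom whose bonds change: on the left-hand side it is the alkyne carbon that bears no hydrogen, on the right-hand side a ring carbon between C1 and C6.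

Lower means further towards the negative; at 1.0 kcal/mol or less apart, two reaction energies are too close to call; for both members the reaction energy is taken between the separate, relaxed molecules of the two sides, right-hand side less left-hand side; the same structures, those optimised at B3LYP-D3(BJ)/def2-SVP, are used at both levels; the reaction energies compared are electronic ones, for the gas phase.

The ethyl member's reaction energy at B3LYP-D3(BJ)/def2-SVP amounts to -77.6 kcal/mol, the oxazol-2-yl member's to -81.4 kcal/mol, so that the oxazol-2-yl member lies 3.8 kcal/mol lower.

The reaction energies at ωB97M-V/def2-TZVP are -84.7 kcal/mol (the ethyl member) and -89.4 kcal/mol (the oxazol-2-yl member); the difference comes to 4.7 kcal/mol, and the lower value belongs to the oxazol-2-yl member.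

Subtracting the ethyl member's reaction energy from the oxazol-2-yl member's gives the energy of a formal exchange: the oxazol-2-yl member's reaction forwards, the ethyl member's backwards.

As the level changes, the ethyl member's reaction energy shifts by -7.1 kcal/mol, the oxazol-2-yl member's by -8.0 kcal/mol; the difference between the two changes by 0.9 kcal/mol, from -3.8 kcal/mol to -4.7 kcal/mol.

The count for this class covers 363 pairs built from 281 reactions: the median shift of a reaction energy is 6.6 kcal/mol in size, the median change of a difference 0.5 kcal/mol; eight in ten differences change by 1.1 kcal/mol or less; a lower member is named at B3LYP-D3(BJ)/def2-SVP in 186 pairs; at ωB97M-V/def2-TZVP that member stays lower in 164, gives way in 6, and the call is too close in 16; this pair is part of that count.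

For one more pair from the class, carry the difference at B3LYP-D3(BJ)/def2-SVP over unchanged; eight times out of ten the difference at ωB97M-V/def2-TZVP lies within 1.1 kcal/mol of that; of the 186 ranked pairs the ranking survives in 164; for a single reaction energy the median shift is 6.6 kcal/mol, two times the difference's 0.5 kcal/mol or more; the accuracy of either level is not what these counts test.

The rule, applied to this pair, misses by 0.9 kcal/mol, within the 1.1 kcal/mol allowed; and the oxazol-2-yl member keeps the lower reaction energy from B3LYP-D3(BJ)/def2-SVP to ωB97M-V/def2-TZVP.

How often such an estimate holds was counted on some computed cases of the class; for further cases it may hold less often.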